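`FC(F)(F)[C:2]1=[CH:1][C@@H:7](C2CC2)[O:9]1>>FC(F)(F)[C:2](/[CH:1]=[CH:7]/C1CC1)=[O:9]`

`FC(F)(F)[C:2]1=[CH:1][C@@H:7](F)[O:9]1>>FC(F)(F)[C:2](/[CH:1]=[CH:7]/F)=[O:9]`

The two reactions shown share their class: either one, taken from left to right as drawn, is a four-electron ring opening of a 2H-oxete.

The single change between the two structures lies at C7: a cyclopropyl group in the cyclopropyl member, a fluorine atom in the fluoro member. On the left-hand side of each reaction stands a four-membered ring of O9, C2, C1 and C7, with a double bond between C2 and C1, a trifluoromethyl group on C2, and a hydrogen atom and the varied group on C7. On the right-hand side stands an open-chain ketone: the trifluoromethyl group and C1 sit on the carbonyl carbon C2, and a carbon-carbon double bond joins C1 to C7. The bond changes are the same in both members. O9-C7 breaks, and the ring is gone. O9-C2 rises to a double bond. C1-C7 rises to a double bond. C2-C1 drops to a single bond. The changed group stands on C7 on both sides, and C7 is itself an atom whose bonds change. On the left-hand side, C7 links the group to O9 and C1; on the right-hand side, C7 links it to C1 alone, with O9 bound to C2 alone.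

Neither the kind of energy nor the level changes: each number is an electronic reaction energy at B3LYP-D3(BJ)/def2-SVP; both reaction energies are defined alike: the difference between the reactant and the product, each at its lowest located minimum, with the left-hand side subtracted; the structures of reactants and products were optimised once, in the gas phase, and both media use them; reaction energies are ranked with their signs, the more negative being the lower, and not ranked at 1.0 kcal/mol or less apart.

Taken in the gas phase, the reaction energy is -30.8 kcal/mol in the cyclopropyl member's case and -27.3 kcal/mol in the fluoro member's: the cyclopropyl member is lower in reaction energy by 3.5 kcal/mol.

The cyclopropyl member's reaction energy in a conductor-like polarizable continuum model of toluene amounts to -31.5 kcal/mol, the fluoro member's to -27.5 kcal/mol; the difference comes to 4.0 kcal/mol, and the lower value belongs to the cyclopropyl member.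

On paper, the fluoro member's reaction forwards and the cyclopropyl member's backwards add up to an exchange, whose energy is the fluoro member's reaction energy less the cyclopropyl member's.

Between the gas phase and the conductor-like model of toluene the shifts in reaction energy are -0.7 kcal/mol for the cyclopropyl member, -0.2 kcal/mol for the fluoro member; the difference between the two changes by 0.5 kcal/mol, from +3.5 kcal/mol to +4.0 kcal/mol.

The count for this class covers 368 pairs built from 264 reactions: a pair's difference changes by a median of 0.3 kcal/mol, against 0.5 kcal/mol for a reaction energy alone, both as sizes; in eight pairs out of ten the change is 0.6 kcal/mol or less; of 303 pairs with a lower member in the gas phase, that member is still the lower in the conductor-like model of toluene in 295, the other one in none, and the call is too close in 8; this pair was itself counted.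

For one more pair from the class, the difference in the conductor-like model of toluene can be put equal to the one in the gas phase, a rule that is off by 0.6 kcal/mol or less eight times out of ten; in 295 of the 303 ranked pairs the lower member stays the same; for a single reaction energy the median shift is 0.5 kcal/mol, above the difference's 0.3 kcal/mol yet under two times that; agreement between the two settings is counted; the accuracy of the continuum model is a separate matter.

In this pair the difference changes by 0.5 kcal/mol, within the rule's 0.6 kcal/mol; and the cyclopropyl member keeps the lower reaction energy from the gas phase to the conductor-like model of toluene.

How often such an estimate holds was counted on some computed cases of the class; for further cases it may hold less often.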